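The bonds to name come in one pair, in `Fc1ccc([C:3](=[CH2:5])/[CH:4]=[CH:8]\[CH:10]=[CH:9]/[CH3:1])cc1>>Fc1ccc(/[C:3]([CH3:5])=[CH:4]/[CH:8]=[CH:10]\[CH:9]=[CH2:1])cc1`: H1-C5 forms and H1-C1 breaks. As drawn, from left to right, this step is a [1,7]-sigmatropic hydrogen shift. A sceptic asks what else the drawing demands. Between C1 and C5 runs the chain C9, C10, C8, C4, C3, and the benzene ring with its fluorine is bonded to C3. C3-C5 drops to a single bond, C4-C3 rises to a double bond, C8-C4 drops to a single bond, C10-C8 rises to a double bond, C9-C10 drops to a single bond, and C1-C9 rises to a double bond. So H1 passes from the methyl end at C1 to the methylene end at C5.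

The saddle point and the minima on both sides were optimised at B3LYP-D3(BJ)/def2-SVP, and each other level named below is a single point on those structures. What has to be known? How high is the barrier at each level, and how far does each number stand from the value at the geometry's own level? What follows is electronic energy at B3LYP-D3(BJ)/def2-SVP in the gas phase wherever nothing else is named, with each barrier counted from the reactant at its lowest located minimum.

The geometry's own level comes with a barrier of 18.7 kcal/mol in electronic energy above the reactant at its lowest located minimum at B3LYP-D3(BJ)/def2-SVP in the gas phase. What does a change of basis set give? Two single points share a new basis set. One carries a barrier of 21.0 kcal/mol in electronic energy above the reactant at its lowest located minimum at B3LYP/6-31G(d)//B3LYP-D3(BJ)/def2-SVP in the gas phase. The other carries a barrier of 20.0 kcal/mol in electronic energy above the reactant at its lowest located minimum at B3LYP-D3(BJ)/6-31G(d)//B3LYP-D3(BJ)/def2-SVP in the gas phase. And a different functional? The calculation has a barrier of 18.6 kcal/mol in electronic energy above the reactant at its lowest located minimum at PBE0-D3(BJ)/def2-TZVP//B3LYP-D3(BJ)/def2-SVP in the gas phase. A further functional enters with two basis sets. With the one comes a barrier of 23.0 kcal/mol in electronic energy above the reactant at its lowest located minimum at ωB97X-D/6-311+G(d,p)//B3LYP-D3(BJ)/def2-SVP in the gas phase. With the other comes a barrier of 23.2 kcal/mol in electronic energy above the reactant at its lowest located minimum at ωB97X-D/def2-TZVP//B3LYP-D3(BJ)/def2-SVP in the gas phase.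

The two ends of the step need the same scrutiny. What lies between reactant and product? The geometry's own level has a reaction energy in electronic energy between the separate, relaxed molecules of the two sides at B3LYP-D3(BJ)/def2-SVP in the gas phase that comes to -3.7 kcal/mol. Next stands a reaction energy in electronic energy between the separate, relaxed molecules of the two sides at B3LYP/6-31G(d)//B3LYP-D3(BJ)/def2-SVP in the gas phase that comes to -4.9 kcal/mol. Beside it stands a reaction energy in electronic energy between the separate, relaxed molecules of the two sides at B3LYP-D3(BJ)/6-31G(d)//B3LYP-D3(BJ)/def2-SVP in the gas phase that comes to -3.2 kcal/mol. The third single point carries a reaction energy in electronic energy between the separate, relaxed molecules of the two sides at PBE0-D3(BJ)/def2-TZVP//B3LYP-D3(BJ)/def2-SVP in the gas phase that comes to -3.7 kcal/mol. The remaining two carry a reaction energy in electronic energy between the separate, relaxed molecules of the two sides at ωB97X-D/6-311+G(d,p)//B3LYP-D3(BJ)/def2-SVP in the gas phase that comes to -2.0 kcal/mol and a reaction energy in electronic energy between the separate, relaxed molecules of the two sides at ωB97X-D/def2-TZVP//B3LYP-D3(BJ)/def2-SVP in the gas phase that comes to -2.6 kcal/mol.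

How far from the starting barrier does each single point stand? Taking the levels in the same order, going from B3LYP-D3(BJ)/def2-SVP to B3LYP/6-31G(d)//B3LYP-D3(BJ)/def2-SVP, in electronic energy in the gas phase, raises the barrier, counted from the reactant at its lowest located minimum, by 2.3 kcal/mol. Next, going from B3LYP-D3(BJ)/def2-SVP to B3LYP-D3(BJ)/6-31G(d)//B3LYP-D3(BJ)/def2-SVP, in electronic energy in the gas phase, raises the barrier, counted from the reactant at its lowest located minimum, by 1.3 kcal/mol. For the third, going from B3LYP-D3(BJ)/def2-SVP to PBE0-D3(BJ)/def2-TZVP//B3LYP-D3(BJ)/def2-SVP, in electronic energy in the gas phase, moves the barrier, counted from the reactant at its lowest located minimum, by 0.1 kcal/mol, which counts as about the same. Then going from B3LYP-D3(BJ)/def2-SVP to ωB97X-D/6-311+G(d,p)//B3LYP-D3(BJ)/def2-SVP, in electronic energy in the gas phase, raises the barrier, counted from the reactant at its lowest located minimum, by 4.2 kcal/mol. Lastly, going from B3LYP-D3(BJ)/def2-SVP to ωB97X-D/def2-TZVP//B3LYP-D3(BJ)/def2-SVP, in electronic energy in the gas phase, raises the barrier, counted from the reactant at its lowest located minimum, by 4.4 kcal/mol.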